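How high is the barrier when one ring of a biaryl has to swing past the other? I have a set of drawings on my desk, and I want to read each of them through before anyone makes the compounds. In each the step is a rotation about the bond between two aromatic rings, by way of the flat form. For each drawing I write down what sits on the axis, then which neighbours have to pass each other, then the angle between the rings along the way.

Start with this one: `O=C(O)[C@H]1CCCN(CCN/N=C/[c:8]2ccc[cH:5][c:6]2-[c:2]2[c:1]([Cl:7])cc(Cl)c[cH:4]2)C1`. Its axis, C2-C6, joins a dichlorophenyl ring to a second benzene ring. From that second ring a hydrazone chain runs out through an ethylene link to the nitrogen of a piperidine, and the piperidine carries a carboxylic acid at a stereocentre. The other chlorine sits para to the axis, out on the far edge of its ring. Of the four atoms beside the axis of case A, C1 bears a chlorine, C4 bears a hydrogen, C8 bears an alkene or imine carbon and C5 bears a hydrogen. At the top of the barrier C1 of case A faces C5 and C4 faces C8. The nearest approach on that side of case A is Cl7···H5 at 2.24 Å. At the top of the barrier the twist of one ring against the other of case A comes to 5°; it is about 70° in the starting form and about 60° in the final form.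

Now this one: `Oc1c[cH:12][c:16](-[c:9]2[n:14](-[c:10]3ccccc3)nc[cH:15]2)[c:11](O)c1O`. Here C9-C16 joins a pyrazole to a benzene ring with hydroxy groups on neighbouring carbons, and the remaining hydroxy groups sit out on the far side of that ring. Around C9-C16 of case B, N14 bears an aryl ring, C15 bears a hydrogen, C11 bears a hydroxy group and C12 bears a hydrogen. In the flat form of case B N14 lines up with C12, and C15 with C11. The nearest approach on that side of case B is C10···H12 at 2.28 Å. The twist about C9-C16 of case B moves from about 50° through 0° at the top of the barrier to about 50°. N14-C10 of case B turns as well on the way.

Last comes this one: `CO[c:24]1nc(N(C)C)c[cH:22][c:19]1-[c:20]1[c:17]([Cl:21])cc2[nH]cc(C(=O)O[C@@H]3O[C@H](C(=O)O)[C@@H](O)[C@H](O)[C@H]3O)c2[cH:18]1`. Its axis joins the benzene half of an indole to a pyridine. The pyridine nitrogen lies between the carbon with the methoxy group and the carbon with a dimethylamino group. The indole keeps its ring hydrogen on nitrogen, and an ester links its pyrrole ring to the carbon beside the ring oxygen of a glucuronic acid. Of the four atoms beside the axis of case C, C17 bears a chlorine, C18 bears a hydrogen, C24 bears a methoxy group and C22 bears a hydrogen. At the top of the barrier C17 of case C faces C22 and C18 faces C24. At the top of the barrier Cl21···H22 of case C is down to 2.23 Å. The angle between the two ring planes of case C reads 1° at the top of the barrier, against about 50° in the starting form and about 55° in the final form.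

How do the barriers rank across the set? They differ far from the moving part too, and the numbers hold all of it. Energies are electronic, for the gas phase, and a barrier counts from the starting minimum. The level is a learned one: OrbMol v2, a neural network potential that copies ωB97M-V/def2-TZVPD; each barrier comes from one starting conformer only. In each case one way over the top was computed, and others may exist.

The calculation gives an 18.2 kcal/mol barrier for case A. The step of case A ends 1.1 kcal/mol above where it began. Next on the page stands a saddle point 4.9 kcal/mol above the start for case B. Start and end of case B differ by 0.0 kcal/mol and count as level. The last entry is a saddle point 10.6 kcal/mol above the start for case C. The two minima of case C lie 0.3 kcal/mol apart, too little to call one the lower. From the lowest barrier to the highest the order is case B, case C, case A.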